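Bonds to break in `C[n:5]1[n:7][n:6][c:2](-c2ccncc2)[n:4]1>>C[N-:5][N+:4]#[C:2]c1ccncc1.[N:7]#[N:6]`: C2-N6 and N5-N7, two in all, and no bond forms between atoms that were unbonded. As drawn, from left to right, this step is a loss of dinitrogen from a 2,5-disubstituted tetrazole to a nitrile imine.

Start with the reactant, `C[n:5]1[n:7][n:6][c:2](-c2ccncc2)[n:4]1`: a five-membered ring of four nitrogens and one carbon, going round as N5, N7, N6, C2, N4 and back to N5. C2 is the only ring carbon. It carries a pyridine ring, joined through the carbon opposite the pyridine nitrogen. N5 carries a methyl group. N4, N6 and N7 carry no substituent. Worth keeping straight: C2 and N5, the two substituted ring atoms, are not neighbours. N4 stands between them along one arc of the ring, and the pair N6 and N7 stands between them along the other.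

The two breaking bonds are exactly the ones tying that pair to the rest of the ring: C2-N6 breaks at the carbon end and N5-N7 breaks at the methyl-bearing end. The pair leaves as `[N:7]#[N:6]`, dinitrogen, with a triple bond between N7 and N6. The ring is gone, and what remains is the open chain `C[N-:5][N+:4]#[C:2]c1ccncc1`. New in it: a triple bond between C2 and N4, a formal plus charge on N4 and a formal minus charge on N5. N5 still bears its methyl group and C2 its pyridine ring.

Both barriers are electronic energies in the gas phase, counted from the minimum at the reactant end of the path, on geometries from B3LYP-D3(BJ)/def2-SVP. Between B3LYP-D3(BJ)/def2-SVP and B3LYP-D3(BJ)/def2-TZVP this step's barrier moves by -3.6 kcal/mol: from 44.0 kcal/mol to 40.4 kcal/mol. For that change the class's median is -3.4 kcal/mol over 60 steps computed alike; eight of ten lie between -3.7 kcal/mol and -3.3 kcal/mol; this step lies inside that span. A next step of this class computed alike: its barrier at B3LYP-D3(BJ)/def2-SVP plus the class's median, give or take 0.3 kcal/mol, is what to expect at B3LYP-D3(BJ)/def2-TZVP: it held in eight of ten or more of these steps. This step's own sum, 40.6 kcal/mol, misses its barrier at B3LYP-D3(BJ)/def2-TZVP by 0.2 kcal/mol: within the allowance; taken as it is, the barrier at B3LYP-D3(BJ)/def2-SVP misses that at B3LYP-D3(BJ)/def2-TZVP by 3.6 kcal/mol; this step is one of the 60 steps counted.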